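Question: for the step `[H]/N=[C:5](\C)[NH:2]C[C:1](=C)[O:3]C>>C=[C:1]1C[NH:2]1.[H]/N=[C:5](/C)[O:3]C`, how high is the barrier, how long are the two changing bonds to O3 at the saddle point, and where does the saddle point stand between the two sides?

The forecaster could see the drawn structures, the list of bonds that change, and the method to be used; it could see no energy, no length and no bond order. The structures say this much. The reactant `[H]/N=[C:5](\C)[NH:2]C[C:1](=C)[O:3]C` holds N2 between C5 and a methylene group, and that methylene group is bonded to C1, which carries a terminal methylene group and the methoxy oxygen O3. Between reactant and products N2-C1 forms and C5-O3 forms, while C1-O3 breaks and N2-C5 breaks. N2 and C1 are both bonded to the same methylene carbon, so the new bond closes the three-membered ring of `C=C1CN1`. The methoxy group is found on C5 in the second product, `[H]/N=C(/C)OC`. The four reacting atoms form a ring of four atoms at the transition state.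

The forecaster reasoned that an exchange of a nitrogen and an oxygen between two trigonal carbons through so small a ring should be costly in itself. It thought that the closing three-membered ring would add to that cost. The forecaster judged that the neighbouring double bonds on C1 and C5 could help only a little. It reasoned further that the products should be poorer in energy terms than the reactant, and it expected the barrier to be very high for both reasons. The forecaster argued that a step of this kind should have its saddle point displaced toward the products. It therefore expected C1-O3 to be well stretched there, and it expected C5-O3 to be the shorter of the two contacts of O3. The forecaster concluded that the transition state would be late.

The energies are electronic energies at B3LYP-D3/TZVP in the gas phase, each side as the set optimised it, each molecule on its own: the energies and the saddle point come from the RGD1 data set, which assigned the saddle point to this reaction with a trained classifier and reports no path followed from it at a DFT level. Ours are the bond orders (Wiberg, IAO basis) and the IAO charges, at B3LYP-D3(BJ)/def2-SVP on the set's geometries.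

The geometry comes before the energies. For the breaking bond to oxygen, the optimised saddle point has a C1-O3 distance of 1.98 Å at the transition state. On this length, the forecast of 2.05 Å for C1-O3 is 0.07 Å longer than the calculated value and counts as a hit. The contact of O3 with its new carbon partner appears as a C5-O3 distance of 2.28 Å. The forecast of 1.85 Å for C5-O3 is 0.43 Å shorter than the calculated value. The two bonds at nitrogen complete the ring of reacting atoms, with an N2-C1 distance of 1.51 Å and an N2-C5 distance of 1.49 Å.

The bond orders say how far each of the four has come. For the pair that involves C1: N2-C1 has made 75% of its change in bond order, and C1-O3 has made 68% of its change in bond order. For the pair that involves C5: N2-C5 has made 25% of its change in bond order, and C5-O3 has made 12% of its change in bond order. Between the two forming bonds, at the transition state, N2-C1 is further along than C5-O3. Between the two breaking bonds, at the transition state, N2-C5 is less advanced than C1-O3. Over the whole set, on average the four forming and breaking bonds stand at 45% of their change in bond order at the transition state. As to where the saddle point stands, the blind forecast that the transition state would be late does not hold: this is a central transition state.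

Now the energies. The step comes with a reaction energy of 42.9 kcal/mol. For the back reaction there is a reverse barrier above the separate products that comes to 49.2 kcal/mol. In the forward direction the calculation finds a 92.1 kcal/mol barrier above the reactant. Regarding that height, the blind forecast of 62.0 kcal/mol for the barrier lies 30.1 kcal/mol under the calculated value.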